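The molecule `C[C:9]#[N+:7][CH2-:6]` carries a methyl group on C9, and C9 is joined to N7, the atom with the formal positive charge. At the far side of N7 stands C6, a methylene end with the formal negative charge. The alkene `COC(=O)C[C:1](C)=[CH2:3]` has two different ends: C1 bears a methyl group and a chain ending in the ester group, and C3 is a bare methylene end.

Which ends can meet? Two bonds form in either case, and the atoms can pair in two ways. On the substituted carbon at unsubstituted carbon path, C9 joins C3 and C6 joins C1: `C[C:9]#[N+:7][CH2-:6].COC(=O)C[C:1](C)=[CH2:3]>>COC(=O)C[C@@:1]1(C)[CH2:6][N:7]=[C:9](C)[CH2:3]1`. On the substituted carbon at substituted carbon path, C9 joins C1 and C6 joins C3: `C[C:9]#[N+:7][CH2-:6].COC(=O)C[C:1](C)=[CH2:3]>>COC(=O)C[C@@:1]1(C)[C:9](C)=[N:7][CH2:6][CH2:3]1`. On both, C1-C3 drops to a single bond and N7-C9 drops to a double bond.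

What should the structures lead one to expect? The forecaster reasoned that C6 would be the strongly nucleophilic end of the dipole, probably mistakenly, since in a simple nitrile ylide the more nucleophilic end is usually the nitrile carbon, here C9. It thought that the empty orbital of the alkene would have its larger coefficient on C3. The forecaster inferred that the C6-C3 bond would lead and that the C9-C1 bond would lag and stay long. The forecaster reasoned that the pairing of C9 with C1 would then be paid for only in part. The other path was expected to build its leading bond C6-C1 right at C1, next to the methyl group and the ester chain. The forecaster expected that the substituted carbon at substituted carbon path would have the lower barrier. It guessed a figure for the gap as well.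

The setting, unless another is named: electronic energy, ωB97M-V/def2-TZVP//B3LYP-D3(BJ)/def2-SVP, the gas phase, with a barrier measured from the separated molecules. The blind forecast that the substituted carbon at substituted carbon path would have the lower barrier holds: the barrier in electronic energy above the separated molecules at ωB97M-V/def2-TZVP//B3LYP-D3(BJ)/def2-SVP in the gas phase on the substituted carbon at substituted carbon path, 5.8 kcal/mol, is lower than that on the substituted carbon at unsubstituted carbon path, 8.2 kcal/mol. On the gap itself, the blind forecast of 3.0 kcal/mol for the gap by which the substituted carbon at substituted carbon path would lie below the other, both barriers taken in electronic energy above the separated molecules at ωB97M-V/def2-TZVP//B3LYP-D3(BJ)/def2-SVP in the gas phase, came out 0.6 kcal/mol too large, which counts as a hit.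

How far has each path come at its saddle point? Here by bond order is meant the Wiberg bond order in the IAO basis, at B3LYP-D3(BJ)/def2-SVP. The optimised structure has lengths of 2.41 Å for C9-C3 and 2.53 Å for C6-C1 at the transition state of the substituted carbon at unsubstituted carbon path. In bond order, C9-C3 stands at 24% of its change in bond order, and C6-C1 stands at 22% of its change in bond order. Taken as a pair, at the transition state of the substituted carbon at unsubstituted carbon path, C9-C3 and C6-C1 are about equally far along. The guess that C6-C1 would lead on this path does not hold: it is the longer bond.

The rival saddle point has lengths of 2.42 Å for C9-C1 and 2.50 Å for C6-C3 at the transition state of the substituted carbon at substituted carbon path. Its bond orders tell the same kind of thing: C9-C1 stands at 23% of its change in bond order, and C6-C3 stands at 25% of its change in bond order. For this pair, C6-C3 and C9-C1 are about equally far along at the transition state of the substituted carbon at substituted carbon path. The guess that C6-C3 would lead and C9-C1 would lag does not hold in the lengths, where C9-C1 is the shorter bond. As for the place of the saddle points on the way to the products, the transition state is early in both paths.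

What does this come to between the two paths? The substituted carbon at substituted carbon path is favoured over the substituted carbon at unsubstituted carbon path, of the paths computed: the barrier in electronic energy above the separated molecules at ωB97M-V/def2-TZVP//B3LYP-D3(BJ)/def2-SVP in the gas phase of the substituted carbon at unsubstituted carbon path lies 2.4 kcal/mol above that of the substituted carbon at substituted carbon path.

And the two ring products? For these, the reaction energy in electronic energy between the separate, relaxed molecules of the two sides at ωB97M-V/def2-TZVP//B3LYP-D3(BJ)/def2-SVP in the gas phase on the substituted carbon at unsubstituted carbon path, -79.8 kcal/mol, is lower than that on the substituted carbon at substituted carbon path, -77.1 kcal/mol.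

A second pair of barriers stands beside the first: the barrier in electronic energy above the separated molecules at B3LYP-D3(BJ)/def2-SVP in the gas phase on the substituted carbon at substituted carbon path, 2.0 kcal/mol, is lower than that on the substituted carbon at unsubstituted carbon path, 5.1 kcal/mol.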